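The bonds to be made and broken can be read straight from the drawing: `Fc1cccc(/[CH:1]=[CH:10]/[CH:11]=[CH:8]\[CH:6]=[CH:4]/[CH:7]=[CH2:2])c1>>Fc1cccc([C@H:1]2[CH2:2]\[CH:7]=[CH:4]/[CH:6]=[CH:8]\[CH:11]=[CH:10]/2)c1`. C2-C1 forms, joining the two ends of the chain, and the fluorophenyl group stays on C1. C2-C7, C4-C6, C8-C11 and C10-C1 each drop to a single bond, while C7-C4, C6-C8 and C11-C10 each rise to a double bond. In the product, C1, C2, C7, C4, C6, C8, C11 and C10 make up a ring of eight carbons. The step drawn here, read from left to right, is an 8 pi electrocyclic ring closure of an octatetraene. The barrier is counted from the lowest conformer of the tetraene; the reactant end of the computed path is a coiled form of the chain that lies above that conformer, so a height counted from that end is smaller and is not the barrier of the reaction.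

Anyone planning this closure has a few plain questions. How high is the climb from the open chain to the saddle point? How far apart do the levels put that height? The saddle point and the minima on both sides were optimised at B3LYP-D3(BJ)/def2-SVP, and every other level here is a single-point energy on those structures. For what comes next, the level is B3LYP-D3(BJ)/def2-SVP in the gas phase, the energies are given in electronic energy and a barrier is counted from the reactant at its lowest located minimum, unless something else is named.

Take the shifts one level at a time, each counted from the level of the geometry. To start, going from B3LYP-D3(BJ)/def2-SVP to M06-2X/6-311+G(d,p)//B3LYP-D3(BJ)/def2-SVP, in electronic energy in the gas phase, raises the barrier, counted from the reactant at its lowest located minimum, by 1.6 kcal/mol. Keeping that method and changing the basis set, going from B3LYP-D3(BJ)/def2-SVP to M06-2X/6-31G(d)//B3LYP-D3(BJ)/def2-SVP, in electronic energy in the gas phase, raises the barrier, counted from the reactant at its lowest located minimum, by 1.4 kcal/mol. Turning to a third method, going from B3LYP-D3(BJ)/def2-SVP to PBE0-D3(BJ)/def2-SVP//B3LYP-D3(BJ)/def2-SVP, in electronic energy in the gas phase, lowers the barrier, counted from the reactant at its lowest located minimum, by 1.1 kcal/mol. With its basis set changed, going from B3LYP-D3(BJ)/def2-SVP to PBE0-D3(BJ)/def2-TZVP//B3LYP-D3(BJ)/def2-SVP, in electronic energy in the gas phase, moves the barrier, counted from the reactant at its lowest located minimum, by 0.0 kcal/mol: the two values count as about the same. Finally, going from B3LYP-D3(BJ)/def2-SVP to ωB97X-D/def2-TZVP//B3LYP-D3(BJ)/def2-SVP, in electronic energy in the gas phase, raises the barrier, counted from the reactant at its lowest located minimum, by 2.9 kcal/mol.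

Now the heights themselves, in the same order of levels. In the calculation, one set of structures, the saddle point and the minima on both sides as optimised at B3LYP-D3(BJ)/def2-SVP, gives a barrier in electronic energy above the reactant at its lowest located minimum in the gas phase of 12.7 kcal/mol at B3LYP-D3(BJ)/def2-SVP, 14.3 kcal/mol at M06-2X/6-311+G(d,p), 14.1 kcal/mol at M06-2X/6-31G(d), 11.6 kcal/mol at PBE0-D3(BJ)/def2-SVP, 12.7 kcal/mol at PBE0-D3(BJ)/def2-TZVP and 15.6 kcal/mol at ωB97X-D/def2-TZVP.

That leaves the other end of the step: where does the ring stand against the open chain? At the level of the geometry, the calculation puts the closure at a reaction energy of -5.3 kcal/mol at B3LYP-D3(BJ)/def2-SVP in the gas phase, in electronic energy, between the reactant and the product, each at its lowest located minimum. The first of the single-point levels gives a reaction energy of -10.0 kcal/mol at M06-2X/6-311+G(d,p)//B3LYP-D3(BJ)/def2-SVP in the gas phase, in electronic energy, between the reactant and the product, each at its lowest located minimum. Its partner with the other basis set gives a reaction energy of -11.1 kcal/mol at M06-2X/6-31G(d)//B3LYP-D3(BJ)/def2-SVP in the gas phase, in electronic energy, between the reactant and the product, each at its lowest located minimum. Third in the row stands a reaction energy of -10.8 kcal/mol at PBE0-D3(BJ)/def2-SVP//B3LYP-D3(BJ)/def2-SVP in the gas phase, in electronic energy, between the reactant and the product, each at its lowest located minimum. Fourth comes a reaction energy of -7.9 kcal/mol at PBE0-D3(BJ)/def2-TZVP//B3LYP-D3(BJ)/def2-SVP in the gas phase, in electronic energy, between the reactant and the product, each at its lowest located minimum. The row closes with a reaction energy of -9.7 kcal/mol at ωB97X-D/def2-TZVP//B3LYP-D3(BJ)/def2-SVP in the gas phase, in electronic energy, between the reactant and the product, each at its lowest located minimum.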